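Look first at what is drawn, before any energy comes into it. In `c1ccc([C:6]#[N+:1][S-:5])cc1` the phenyl group sits on C6, and the chain runs on through N1, with its formal positive charge, to S5, with its formal negative charge. In `CO/[CH:7]=[CH:8]\C` the double bond joins C7, which bears the methoxy group, to C8, which bears the methyl group.

Which atoms can meet? C6 and S5 are the two ends of the chain, and C7 and C8 are the two ends of the double bond, so you can pair them in two ways. Here is one pairing: `c1ccc([C:6]#[N+:1][S-:5])cc1.CO/[CH:7]=[CH:8]\C>>CO[C@H:7]1[S:5][N:1]=[C:6](c2ccccc2)[C@H:8]1C`. C6-C8 forms and S5-C7 forms, and the methoxy-bearing carbon ends up at sulfur. Here is the other: `c1ccc([C:6]#[N+:1][S-:5])cc1.CO/[CH:7]=[CH:8]\C>>CO[C@@H:7]1[C:6](c2ccccc2)=[N:1][S:5][C@@H:8]1C`. This time C6-C7 forms and S5-C8 forms, and the methoxy-bearing carbon ends up at carbon. Either product holds a five-membered ring. In both pairings C7-C8 drops to a single bond, and C6-N1 is drawn triple on the left and double on the right.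

What might you expect from the structures alone? The forecaster reasoned that the oxygen of the methoxy group would push electron density onto C8. That should make C8 the nucleophilic end of the double bond and leave C7 the electrophilic end. The forecaster thought that S5 would be the soft nucleophilic end of the chain and that C6 would be the electrophilic end. Matching these ends, C8 should bond to C6 and C7 should bond to S5. The forecaster judged that the other pairing would be mismatched and more repulsive. The forecaster expected that the path with the methoxy-bearing carbon at sulfur would have the lower barrier. The forecaster guessed a figure for the gap between the two barriers.

Now the energies: unless something else is named, an energy here is an electronic energy at ωB97M-V/def2-TZVP on geometries from B3LYP-D3(BJ)/def2-SVP in the gas phase and a barrier is counted from the separated molecules. The blind forecast that the methoxy-bearing carbon at sulfur path would have the lower barrier holds: the barrier in electronic energy above the separated molecules at ωB97M-V/def2-TZVP//B3LYP-D3(BJ)/def2-SVP in the gas phase on the methoxy-bearing carbon at sulfur path, 9.1 kcal/mol, is lower than that on the methoxy-bearing carbon at carbon path, 14.0 kcal/mol. As for the size of the gap, the blind forecast of 3.0 kcal/mol for the gap by which the methoxy-bearing carbon at sulfur path would lie below the other, both barriers taken in electronic energy above the separated molecules at ωB97M-V/def2-TZVP//B3LYP-D3(BJ)/def2-SVP in the gas phase, came out 1.9 kcal/mol too small, which counts as a hit.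

What do the two transition states look like? Bond orders are Wiberg bond orders in the IAO basis, at B3LYP-D3(BJ)/def2-SVP. Take the pairing that forms C6-C8 and S5-C7. The optimised structure has C6-C8 at 2.20 Å and S5-C7 at 2.95 Å at the transition state of the methoxy-bearing carbon at sulfur path. How far have these two bonds come? C6-C8 has covered 32% of the way to its product bond order, and S5-C7 has covered 20% of the way to its product bond order.

Now turn to the pairing that forms C6-C7 and S5-C8. Here the optimised structure has C6-C7 at 2.17 Å and S5-C8 at 2.65 Å at the transition state of the methoxy-bearing carbon at carbon path. And how far have these two come? C6-C7 has covered 34% of the way to its product bond order, and S5-C8 has covered 32% of the way to its product bond order.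

Where do these saddle points stand along their paths? The transition state is early in both paths.

Now set the two paths side by side. In the calculation, the methoxy-bearing carbon at sulfur path is favoured over the methoxy-bearing carbon at carbon path, of the paths computed, and the barrier in electronic energy above the separated molecules at ωB97M-V/def2-TZVP//B3LYP-D3(BJ)/def2-SVP in the gas phase of the methoxy-bearing carbon at sulfur path lies 4.9 kcal/mol below that of the methoxy-bearing carbon at carbon path.

What about the two products? The reaction energy in electronic energy between the separate, relaxed molecules of the two sides at ωB97M-V/def2-TZVP//B3LYP-D3(BJ)/def2-SVP in the gas phase on the methoxy-bearing carbon at carbon path, -47.5 kcal/mol, is higher than that on the methoxy-bearing carbon at sulfur path, -49.7 kcal/mol.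

Finally, how do the barriers look with the method that gave the geometries? The barrier in electronic energy above the separated molecules at B3LYP-D3(BJ)/def2-SVP in the gas phase on the methoxy-bearing carbon at carbon path, 10.2 kcal/mol, is higher than that on the methoxy-bearing carbon at sulfur path, 3.5 kcal/mol.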